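Groups at the reacting atoms, straight from the drawing of the step, `COC(=O)[C:3]1=[CH:7][C@@H:9]2[C@@](C)(F)C[C@H:2]1[O:4][C:8]2=O>>COC(=O)[C:3]1=[CH:2]C[C@](C)(F)[CH:9]=[CH:7]1.O=[C:8]=[O:4]`: the methyl ester group sits on C3 and a single hydrogen on C7, and C2 and C9 are the two bridgehead carbons, each with one hydrogen. Next to C9 stands the quaternary carbon with its methyl group and its fluorine. Next to C2 stand a methylene group and C3 with the ester group. C8 is a carbonyl carbon, bonded to O4 and to C9.

The step drawn here, read from left to right, is a retro-Diels-Alder loss of carbon dioxide from the bicyclic adduct of a 2-pyrone and an alkene.

Note to self on the reactant, `COC(=O)[C:3]1=[CH:7][C@H:9]2[C:8](=O)[O:4][C@@H:2]1C[C@]2(C)F`: three two-atom bridges run between C2 and C9. One is C3 and C7, joined by the double bond. One is the methylene carbon and the quaternary carbon. One is O4 and C8. Any two of these bridges close a six-membered ring with the bridgeheads.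

Two bonds break: C9-C8 and C2-O4. These are the two links that tie the O4-C8 bridge to the carbon ring, so that bridge leaves as `O=[C:8]=[O:4]`. O4-C8 rises to a double bond, and C8 keeps its carbonyl oxygen, which gives the molecule its second oxygen.

The carbon ring stays, made up of C2, C3, C7, C9 and the two unlabelled carbons, but its double bonds shift. C9-C7 rises to a double bond. C3-C2 rises to a double bond. C7-C3 drops to a single bond. The ring therefore goes from one double bond to two, and the product, `COC(=O)[C:3]1=[CH:2]C[C@](C)(F)[CH:9]=[CH:7]1`, is a cyclohexadiene in which C7-C3 is the single bond between them.

Checking the groups in the product: the ester group stays on C3, which is now a carbon of the new double bond to C2. The methylene group links C2 to the quaternary carbon, and the quaternary carbon, still with its methyl group and fluorine, is bonded to C9. No hydrogen moves: C2, C7 and C9 each carry one hydrogen in the reactant and in the product. The drawing shows no change in any bond to the methyl group, the fluorine or the methylene group.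

At B3LYP-D3(BJ)/def2-SVP in the gas phase: electronic energies, counted from the minimum at the reactant end of the path; a bond's progress is the share made of its change in Wiberg bond order between the path's two ends.

The barrier comes to 31.2 kcal/mol, the reaction energy to -9.3 kcal/mol.

The saddle point has C9-C8 at 1.85 Å (bond order 0.53) and C2-O4 at 2.10 Å (bond order 0.31).

At the saddle point the two breaking bonds have come 55% of their way on the mean; its class, 246 steps computed alike, has a median of 54%, with eight of ten from 53% to 55%: this step lies at the upper edge of that span, within a point of its end.

Halved at the median of their reaction energies, -9.5 kcal/mol, these steps show a median of 54% at the saddle points of the more downhill half and of 54% in the other half: within a point of each other: in this class the two halves do not part; this step is of the less downhill half.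

Its class beside two others computed alike, in the order of their median reaction energies; each gives that median and the median of how far the bonds have come at the saddle points: a 1,3-dipolar cycloaddition of a carbonyl oxide to an alkene, 105 steps: -52.4 kcal/mol, 21%; this step's class, 246 steps: -9.5 kcal/mol, 54%; a retro-Diels-Alder loss of an alkene from a bicyclooctadiene to an arene, 125 steps: -4.9 kcal/mol, 51%.

In 0 of every 100 steps of this step's class the bond that stands in C9-C8's place is further along at the saddle point than the one in C2-O4's, in 100 the other way round; in 0 the two are level or no call can be made; in this step C2-O4 is the further along.

In this step's class the bonds have come within one point of the class's median in eight of ten or more of the steps: so much to allow for on a next step of the class.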